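`Fc1ccc([C:1]#[N+:7][O-:5])cc1.C[C:8]#[C:3]C(F)(F)F`

Start from the ring where the bonds change: at the saddle point the reacting atoms C1, N7, O5, C3 and C8 form a ring of five atoms, and the reaction as drawn is `Fc1ccc([C:1]#[N+:7][O-:5])cc1.C[C:8]#[C:3]C(F)(F)F>>C[c:8]1[c:1](-c2ccc(F)cc2)[n:7][o:5][c:3]1C(F)(F)F`. As drawn, from left to right, this step is a 1,3-dipolar cycloaddition of a nitrile oxide to an alkyne.

Now the partners, one at a time. The nitrile oxide is `Fc1ccc([C:1]#[N+:7][O-:5])cc1`: a chain of three atoms, C1, N7 and O5, with a triple bond between C1 and N7, a formal plus charge on N7 and a formal minus charge on O5. C1 carries a benzene ring directly, and that ring has a fluorine on the carbon para to C1, which makes the group on C1 a para-fluorophenyl group. N7 and O5 bear no substituent. The alkyne is `C[C:8]#[C:3]C(F)(F)F`: C8 and C3 are joined by a triple bond, C8 bears a methyl group and C3 bears a trifluoromethyl group. Note for later: the two ends of the alkyne carry different groups, so the drawing commits to one orientation. None of the reacting atoms holds a hydrogen.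

Which bonds change, going by the labels? Two new bonds form: C1-C8 joins the aryl-bearing carbon of the nitrile oxide to the methyl-bearing carbon of the alkyne, and O5-C3 joins the oxygen to the carbon with the trifluoromethyl group. Both close in the same step as drawn. The atoms C1, N7 and O5 stay linked in their chain, and C8 and C3 stay joined to each other.

The product is the isoxazole `C[c:8]1[c:1](-c2ccc(F)cc2)[n:7][o:5][c:3]1C(F)(F)F`. Walking round its ring gives O5, N7, C1, C8, C3 and back to O5. The formal charges of the nitrile oxide are gone from the drawing. The substituents keep their atoms: the para-fluorophenyl group sits on C1, next to N7; the methyl group sits on C8, between C1 and C3; the trifluoromethyl group sits on C3, next to O5. So the three ring carbons all carry a group, and the aryl and trifluoromethyl groups both flank the methyl-bearing carbon. The fluorine on the benzene ring stands outside the reacting atoms throughout.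

How far a bond has come means the share that it has made of its change in Wiberg bond order between the path's two ends; energies are electronic, at B3LYP-D3(BJ)/def2-SVP, in the gas phase, counted from the complex of the two partners. The barrier comes to 18.4 kcal/mol, the reaction energy to -70.8 kcal/mol. The saddle point in numbers: C1-C8 2.26 Å (bond order 0.25) and O5-C3 2.23 Å (bond order 0.22). At the saddle point the two forming bonds have come 20% of their way on the mean; its class, 158 steps computed alike, has a median of 18%, with eight of ten from 16% to 20%: this step lies at the upper edge of that span, within a point of its end. Cut in two at their median reaction energy, -76.0 kcal/mol, these steps part so: the more downhill half has its saddle points at a median of 17%, the other half at 19%: in this class the bonds have come less far at the saddle points of the more downhill steps; this step is of the less downhill half. Three classes, computed alike and ordered by their median reaction energies, each with that median and, behind it, the median of how far the bonds have come at its saddle points: this step's own class, 158 steps: -76.0 kcal/mol, 18%; 227 steps of the kind a 1,3-dipolar cycloaddition of an azimine to an alkene: -29.2 kcal/mol, 38%; 220 steps of the kind an ester pyrolysis (syn elimination of an acid from a carboxylic or carbonic ester): +8.8 kcal/mol, 53%. On a next step of this step's class allow for 2 points to either side of the class's median: eight of ten or more of its steps lie within that; less far the more downhill that next step is.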